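`FC(F)(F)[C:7]1=[C:1](c2ccccc2Cl)[CH2:3][N:5]=[N:4][CH2:2]1>>FC(F)(F)[C:7]([C:1](c1ccccc1Cl)=[CH2:3])=[CH2:2].[N:5]#[N:4]`

`FC(F)(F)[C:7]1=[C:1](c2ncco2)[CH2:3][N:5]=[N:4][CH2:2]1>>FC(F)(F)[C:7]([C:1](c1ncco1)=[CH2:3])=[CH2:2].[N:5]#[N:4]`

The two reactions shown share their class: either one, taken from left to right as drawn, is a retro-Diels-Alder loss of dinitrogen from a 3,6-dihydropyridazine to a diene.

The single change between the two structures is the group on C1: the 2-chlorophenyl member carries a 2-chlorophenyl group there, and the oxazol-2-yl member carries an oxazol-2-yl group. The first of these groups is a benzene ring with a chlorine on the carbon next to the point of attachment. The second is a five-membered ring of three carbons, one oxygen and one nitrogen, joined through the carbon between oxygen and nitrogen.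

The left-hand side of each reaction is one molecule, built on a six-membered ring. Its ring atoms run C1, C3, N5, N4, C2, C7 and back to C1, with C3 and C2 as methylene carbons. The right-hand side is two molecules: an open-chain diene running C3, C1, C7, C2, and dinitrogen. Both members change in the same way. Two bonds are gone, C3-N5 and C2-N4, and the ring is open. C3-C1 rises to a double bond, and so does C7-C2. C1-C7 drops to a single bond. N4-N5 is the triple bond of dinitrogen on the right-hand side.

On the left-hand side the changed group is bonded to the ring atom C1. On the right-hand side it is bonded to that same atom, now an inner carbon of the diene. On both sides it therefore sits directly on an atom whose bonds change, and next to C3 and C7. The chlorine and the ring oxygen and nitrogen of the group lie further off.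

Both reaction energies are defined alike: the difference between the separate, relaxed molecules of the two sides, with the left-hand side subtracted; the four numbers rest on the structures optimised at B3LYP-D3(BJ)/def2-SVP; what is compared throughout is the electronic reaction energy in the gas phase; a difference of 1.0 kcal/mol or less is too close to call; above that, the lower reaction energy is the more negative or less positive one.

At B3LYP-D3(BJ)/def2-SVP, -28.7 kcal/mol is computed as the reaction energy of the 2-chlorophenyl member, -27.4 kcal/mol as that of the oxazol-2-yl member: the 2-chlorophenyl member is lower in reaction energy by 1.3 kcal/mol.

The reaction energies at B3LYP-D3(BJ)/def2-TZVP are -35.5 kcal/mol (the 2-chlorophenyl member) and -33.9 kcal/mol (the oxazol-2-yl member): a difference of 1.6 kcal/mol, and the 2-chlorophenyl member lies lower.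

The oxazol-2-yl member's reaction energy less the 2-chlorophenyl member's equals the energy of an exchange on paper, in which the oxazol-2-yl member's reaction runs forwards and the 2-chlorophenyl member's backwards.

The 2-chlorophenyl member's reaction energy shifts by -6.8 kcal/mol between B3LYP-D3(BJ)/def2-SVP and B3LYP-D3(BJ)/def2-TZVP; the oxazol-2-yl member's shifts by -6.5 kcal/mol; with its sign, the difference is +1.3 kcal/mol before and +1.6 kcal/mol after the change, 0.3 kcal/mol apart.

For this class the count runs over 315 pairs, which draw on 253 reactions: a pair's difference changes by a median of 0.3 kcal/mol, against 6.1 kcal/mol for a reaction energy alone, both as sizes; in eight pairs out of ten the change is 0.7 kcal/mol or less; of 240 pairs with a lower member at B3LYP-D3(BJ)/def2-SVP, that member is still the lower at B3LYP-D3(BJ)/def2-TZVP in 224, the other one in none, and the call is too close in 16; this pair was itself counted for the class.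

For one more pair from the class, the difference at B3LYP-D3(BJ)/def2-TZVP can be put equal to the one at B3LYP-D3(BJ)/def2-SVP, a rule that is off by 0.7 kcal/mol or less eight times out of ten; the lower member stays the lower in 224 of 240 pairs that can be ranked; single reaction energies are shifted at least twice as much, 6.1 kcal/mol against 0.3 kcal/mol in the median; what is measured is the change of level, not the error of either level.

This pair's own difference changes by 0.3 kcal/mol between the two settings, within the rule's 0.7 kcal/mol; and the 2-chlorophenyl member keeps the lower reaction energy from B3LYP-D3(BJ)/def2-SVP to B3LYP-D3(BJ)/def2-TZVP.

How often such an estimate holds was counted on some computed cases of the class; for further cases it may hold less often.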